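`COC(OC)/[CH:2]=[S+:1]/[O-:5].C[C:7]#[C:6]Br>>COC(OC)[C@H:2]1[S:1][O:5][C:6](Br)=[C:7]1C`

`Fc1ccc(/[CH:2]=[S+:1]/[O-:5])cc1.C[C:7]#[C:6]Br>>C[C:7]1=[C:6](Br)[O:5][S:1][C@H:2]1c1ccc(F)cc1`

Each of the two reactions drawn here, read from left to right, is a 1,3-dipolar cycloaddition of a sulfine (a thiocarbonyl oxide) to an alkyne.

The alkyne is the same in the dimethoxymethyl member and the 4-fluorophenyl member: a carbon-carbon triple bond, C7-C6, with a methyl group on C7 and bromine on C6. The sulfine core is the same too: C2 is doubly bonded to S1, and S1, drawn with a positive formal charge, carries O5, drawn with a negative one. In both reactions two new bonds form, C2-C7 and O5-C6, and no bond is drawn as breaking. C2-S1 drops to a single bond, and C7-C6 is drawn as a double bond in the product. The one group that is changed stands directly on C2, an atom that gains a bond; C2 also carries a hydrogen in both reactions. In the dimethoxymethyl member this group is a carbon bearing two methoxy groups and one hydrogen; in the 4-fluorophenyl member it is a benzene ring with fluorine opposite the point of attachment. Each product is a five-membered ring of C2, S1, O5, C6 and C7 that keeps the bromine, the methyl group and the changed group on their atoms.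

The zero of both barriers is the separated molecules; all barriers here are electronic energies from one level, B3LYP-D3(BJ)/def2-SVP; each structure is the one optimised in the gas phase, and the solvent model is laid on it by a single point; at 1.0 kcal/mol or less a gap counts as too close to call.

In the gas phase the barrier is 13.6 kcal/mol for the dimethoxymethyl member and 11.6 kcal/mol for the 4-fluorophenyl member: the 4-fluorophenyl member has the lower one, by 2.0 kcal/mol.

The dimethoxymethyl member's barrier stands at 14.5 kcal/mol and the 4-fluorophenyl member's at 12.8 kcal/mol in a conductor-like polarizable continuum model of toluene; the 4-fluorophenyl member's is the lower by 1.7 kcal/mol.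

Between the gas phase and the conductor-like model of toluene the two barriers move by +0.9 kcal/mol (the dimethoxymethyl member) and +1.2 kcal/mol (the 4-fluorophenyl member); the 4-fluorophenyl member's barrier less the dimethoxymethyl member's makes a gap of -2.0 kcal/mol before the change and of -1.7 kcal/mol after, a move of 0.3 kcal/mol.

Over 562 counted pairs, made of 457 reactions of this class, a barrier's move has a median size of 1.6 kcal/mol, a gap's move one of 0.2 kcal/mol, and eight of ten gaps move by no more than 0.5 kcal/mol; among the 276 pairs with a called gap in the gas phase the order is the same in the conductor-like model of toluene for 243, the other way round for none and too close to call for 33; this pair is one of those counted.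

When a further pair of the class is taken up, what the gap is in the gas phase serves as the estimate in the conductor-like model of toluene, and 0.5 kcal/mol is what eight of ten keep within; against a gap's 0.2 kcal/mol, a barrier's own median move is 1.6 kcal/mol: twice as much or more; the 0.5 kcal/mol comes from the spread of the gaps' moves and holds nothing of the error of the continuum model.

This pair's own move of the gap, 0.3 kcal/mol, lies within the 0.5 kcal/mol of eight in ten; the 4-fluorophenyl member has the lower barrier in the gas phase and in the conductor-like model of toluene alike: the order holds.

How often such an estimate holds was counted on some computed cases of the class; for further cases it may hold less often.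

Oxidised sulfur needs a larger basis than def2-SVP. With the geometries unchanged, a better level, ωB97M-V/def2-TZVP, gives gas-phase barriers of 24.2 kcal/mol for the dimethoxymethyl member and 20.8 kcal/mol for the 4-fluorophenyl member.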